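How far along its path does the saddle point of the step `CC(=O)c1ccc[c:4]([O:8]/[C:9](C)=[N:5]/C)c1>>CC(=O)c1ccc[c:4]([N:5](C)[C:9](C)=[O:8])c1` lie, how does that go with the reaction energy, and where does this step stand among its like?

The bond to be made is C4-N5, and the bond to be broken is C4-O8. These two are the only bonds of the step that appear or vanish as drawn. The two remaining changes lie in the chain between them: O8-C9 rises to a double bond, and C9-N5 drops to a single bond. The step drawn here, read from left to right, is a Chapman rearrangement.

The reactant is an aryl imidate. Its carbon-nitrogen double bond joins C9 to N5, and C9 also carries the oxygen O8, which links it to the ring carbon C4. The product is a tertiary amide of acetic acid: C9 is a carbonyl carbon with O8 as its oxygen, and N5 is bound to three carbons, namely C4, C9 and the carbon of its methyl group. One molecule goes in and one comes out, and the two are isomers.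

Read atom by atom, the step moves the aryl group from O8 to N5. C4 is the ring carbon that changes partner: it is bound to O8 on the left of the arrow and to N5 on the right. It stays in the benzene ring on both sides. In the reactant O8 is bound to C4 and C9, and in the product to C9 alone.

As for what the reacting atoms bear, C9 carries one methyl group and N5 carries one methyl group, on both sides of the arrow. The two ring carbons next to C4 each carry a hydrogen and no other group. The ring has one further substituent, an acetyl group, on the ring carbon meta to C4, with one ring carbon between them. That acetyl group stands unchanged on both sides of the arrow. The reacting atoms are thus C4, N5, O8 and C9.

Counted from the minimum at the reactant end of the path, the energies are electronic, at B3LYP-D3(BJ)/def2-SVP in the gas phase; how far a bond has come is measured by the share made of its change in Wiberg bond order from end to end of the path. The barrier comes to 40.7 kcal/mol, the reaction energy to -19.0 kcal/mol. The saddle point has C4-N5 at 1.82 Å (bond order 0.52) and C4-O8 at 1.70 Å (bond order 0.58). There the two forming and breaking bonds have come 46% of their way on the mean; in its class, 111 steps computed alike, the median is 46% and eight of ten lie between 45% and 47%: this step lies at that median. Cut in two at their median reaction energy, -18.7 kcal/mol, these steps stand so: the more downhill half has its saddle points at a median of 46%, the other half at 46%: within a point of each other: in this class the two halves do not part; this step is of the more downhill half. Its class beside two others computed alike, in the order of their median reaction energies; each gives that median and the median of how far the bonds have come at the saddle points: 32 steps of the kind an uncatalysed four-centre hydrosilylation of a carbonyl group: -36.1 kcal/mol, 42%; this step's own class, 111 steps: -18.7 kcal/mol, 46%; 175 steps of the kind a 1,5-shift of an acyl group between the two oxygens of an enol ester of a 1,3-dicarbonyl compound: +0.3 kcal/mol, 50%. On a next step of this step's class allow for one point to either side of the class's median: eight of ten or more of its steps lie within that.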